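Let us start at the reactant end, where every bond is still as drawn. On the board we have `CC(C)C[CH2:1][N+:4]#[C-:7]`. The chain carries an isopropyl group at one end and the methylene carbon C1 at the other. C1 is bonded to N4, which has a formal positive charge, and N4 is triply bonded to the terminal carbon C7, which has a formal negative charge. Now we draw the product beside it, `CC(C)C[CH2:1][C:7]#[N:4]`. The chain is the same, the triple bond between N4 and C7 is still drawn, but the two-atom unit has turned round: C1 now holds C7, and N4 is the terminal atom.

So the bookkeeping is short. C1-N4 breaks. C1-C7 forms. No other bond in the drawing changes, and all three atoms belong to one molecule.

What do we want to know? How high is the climb? Where along the path does the top lie? And what do the two bonds at C1 look like at the places where we stop to look?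

We need our conventions on the board. For the energies, barriers are counted from the minimum at the reactant end of the path; unless something else is named they are given in electronic energy, in the gas phase, at B3LYP-D3(BJ)/def2-SVP. For the bonding, the bond orders are of Wiberg's kind, in the IAO basis and the charges are IAO charges.

We begin our walk near the start of the stretch and look at the three atoms C1, N4 and C7, asking how long the two contacts of C1 are there. In the calculation, 23% into the stretch of the path in which the bonds change, the electronic energy at B3LYP-D3(BJ)/def2-SVP in the gas phase stands at 30.8 kcal/mol above the minimum at the reactant end of the path; C1-C7 is 2.10 Å long (bond order 0.17), C1-N4 is 1.59 Å long (0.80).

Next we want the top itself, and we keep our eyes on the same two distances. As for its place, the transition state comes at 57% of the stretch of the path in which the bonds change. At that spot, 57% into the stretch of the path in which the bonds change, the electronic energy at B3LYP-D3(BJ)/def2-SVP in the gas phase stands at 43.2 kcal/mol above the minimum at the reactant end of the path; C1-C7 is 1.82 Å long (bond order 0.53), C1-N4 is 1.88 Å long (0.44). Judged by how far the bond changes have come, the transition state is central.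

Now we can write the height beside it. The computed path has a 43.2 kcal/mol barrier in electronic energy above the minimum at the reactant end of the path at B3LYP-D3(BJ)/def2-SVP in the gas phase. On the same geometries, a second treatment of the energy yields a 37.7 kcal/mol barrier in electronic energy above the minimum at the reactant end of the path at ωB97M-V/def2-TZVP//B3LYP-D3(BJ)/def2-SVP in the gas phase.

How do the two bonds share the stretch? For the bond that is given up, C1-N4 reaches half of its change at 51% of the stretch of the path in which the bonds change. For the new one, C1-C7 reaches half of its change at 58% of that stretch. Is there any resting place on the way, any intermediate to draw? On that point, the path has a single stage.

What remains is the product side. We go on toward the end of the stretch and ask once again where C7 and N4 stand relative to C1, and what the energy is there. The optimised path shows that 96% into the stretch of the path in which the bonds change, the electronic energy at B3LYP-D3(BJ)/def2-SVP in the gas phase stands at 19.9 kcal/mol above the minimum at the reactant end of the path; C1-C7 is 1.55 Å long (bond order 0.96), C1-N4 is 2.24 Å long (0.07).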